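`COc1ccc(/[CH:5]=[CH:7]\[CH2:2][O:4][C:3](C(F)(F)F)=[NH:1])cc1`

N1-C5 has to be made and O4-C2 has to be broken in `COc1ccc(/[CH:5]=[CH:7]\[CH2:2][O:4][C:3](C(F)(F)F)=[NH:1])cc1>>COc1ccc([C@H:5]([CH:7]=[CH2:2])[NH:1][C:3](C(F)(F)F)=[O:4])cc1`. The step drawn here, read from left to right, is a [3,3]-sigmatropic rearrangement of an allylic imidate to an amide (the Overman type). The reactant `COc1ccc(/[CH:5]=[CH:7]\[CH2:2][O:4][C:3](=[NH:1])C(F)(F)F)cc1` is an open-chain molecule attached at C5 to a benzene ring, and that ring carries a methoxy group para to the chain. C5 bears one hydrogen and is double-bonded to C7, which also bears one hydrogen. As drawn, the benzene ring on C5 and the carbon C2 on C7 stand cis across this double bond. C2 is a methylene carbon joined to C7 and to O4. O4 is the single-bonded oxygen of the imidate unit and links C2 to C3. C3 carries a trifluoromethyl group and is double-bonded to N1, which bears one hydrogen. The six atoms N1, C3, O4, C2, C7 and C5 form an open chain in the reactant, with N1 and C5 at its two ends. At the saddle point these reacting atoms form a ring of six atoms, a chair. Beside N1-C5 and O4-C2, four bonds change order: C3-O4 rises to a double bond, C2-C7 rises to a double bond, N1-C3 drops to a single bond and C7-C5 drops to a single bond. In the product `[CH2:2]=[CH:7][C@H:5]([NH:1][C:3](=[O:4])C(F)(F)F)c1ccc(OC)cc1`, C5 is a stereocentre, drawn with one configuration, that bears N1, a hydrogen, the benzene ring and a vinyl group made of C7 and C2. C3 is now the carbonyl carbon of a secondary amide. The geometries come from B3LYP-D3(BJ)/def2-SVP; the barriers, electronic energies in the gas phase, count from the reactant at its lowest located minimum. At M06-2X/def2-TZVP this step's barrier is 38.4 kcal/mol, at ωB97M-V/def2-TZVP 35.9 kcal/mol: a move by -2.5 kcal/mol. The class's own record, 122 steps computed alike: a median move of -2.0 kcal/mol, eight of ten from -3.0 kcal/mol to -1.3 kcal/mol: this step lies inside that span. For a next step of this class computed alike: add the class's median to the barrier at M06-2X/def2-TZVP and allow for 1.0 kcal/mol: in eight of ten or more of these steps the sum lay that near the barrier at ωB97M-V/def2-TZVP. For this step too the sum came within the allowance: 36.4 kcal/mol, 0.5 kcal/mol from its barrier at ωB97M-V/def2-TZVP; without the median added the miss is 2.5 kcal/mol; this step is itself among the 122 steps counted.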